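`C[N+:3]([C-:8](c1ccc(F)cc1)[CH:5]=[CH2:2])=[CH2:7]>>C[N:3]1[C:8](c2ccc(F)cc2)=[CH:5][CH2:2][CH2:7]1`

`C[N+:3]([C-:8](c1ccccc1F)[CH:5]=[CH2:2])=[CH2:7]>>C[N:3]1[C:8](c2ccccc2F)=[CH:5][CH2:2][CH2:7]1`

As drawn, from left to right, either reaction is a 1,5-electrocyclisation of a C-vinyl azomethine ylide.

Same in both: a chain of five atoms, C7, N3, C8, C5, C2. N3 carries a methyl group and the formal plus charge, and it is double-bonded to C7, a methylene end. C8 carries the formal minus charge and a vinyl group, with C5 attached to C8 and C2 as the methylene end. The two ends of the chain join: C7-C2 forms and closes a five-membered ring of N3, C8, C5, C2 and C7. No bond breaks outright. N3-C7 drops to a single bond, C5-C2 drops to a single bond, and C8-C5 rises to a double bond.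

The one changed group is the fluorophenyl ring on C8. It sits directly on C8, an atom of the new ring but neither end of the new bond; C7 and C2 each lie two bonds from C8. In the 4-fluorophenyl member, fluorine stands opposite the ring carbon bonded to C8. In the 2-fluorophenyl member, it stands on a ring carbon right next to that one.

Each product is a neutral five-membered ring with no formal charges: N3 keeps its methyl group, C7 and C2 are both methylene carbons, and C8 holds its fluorophenyl ring and the double bond to C5.

Two barriers that lie 1.0 kcal/mol or less apart count as too close to call; both members' barriers are counted from the reactant at its lowest located minimum; both kinds of energy are computed on one set of geometries, optimised at B3LYP-D3(BJ)/def2-SVP, with the harmonic frequencies from there; the level B3LYP-D3(BJ)/def2-SVP and the gas phase apply to every barrier here; a zero-point-corrected energy holds the electronic energy and the zero-point energy of the harmonic vibrations.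

In electronic energy, the 4-fluorophenyl member has a barrier of 10.6 kcal/mol and the 2-fluorophenyl member one of 12.0 kcal/mol; the gap is 1.4 kcal/mol, and the lower barrier is the 4-fluorophenyl member's.

For the 4-fluorophenyl member the barrier in the zero-point-corrected energy is 10.4 kcal/mol, for the 2-fluorophenyl member it is 11.8 kcal/mol; the 4-fluorophenyl member's is the lower by 1.4 kcal/mol.

Between electronic energy and the zero-point-corrected energy the two barriers move by -0.2 kcal/mol (the 4-fluorophenyl member) and -0.2 kcal/mol (the 2-fluorophenyl member): taken as the 2-fluorophenyl member's barrier less the 4-fluorophenyl member's, the gap is +1.4 kcal/mol before the change and after, the same to the tenth.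

Across 123 counted pairs of 79 reactions in this class, the same change of the kind of energy moves a barrier by 0.2 kcal/mol in the median and a pair's gap by 0.1 kcal/mol, sizes without sign; eight of ten gaps move by 0.3 kcal/mol or less; where the gap is called in electronic energy, in 61 pairs, the order holds in the zero-point-corrected energy in 61, turns in none and is too close to call in none; the count takes in this pair too.

If a further pair of this class is in question, the gap in the zero-point-corrected energy is estimated as the gap in electronic energy, plus or minus 0.3 kcal/mol in eight cases of ten; the barriers themselves move at least twice as far: 0.2 kcal/mol in the median against 0.1 kcal/mol; the 0.3 kcal/mol comes from the spread of the gaps' moves and says nothing of the error of the harmonic treatment.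

The gap of this pair moves by 0.0 kcal/mol, which lies within the 0.3 kcal/mol that covers eight cases of ten; the order of the two holds, with the 4-fluorophenyl member the lower in electronic energy as in the zero-point-corrected energy.

How often such an estimate holds was counted on some computed cases of the class; for further cases it may hold less often.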